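`COC/[CH:2]=[CH:1]\[CH:5]=[CH:8]/[CH:3]=[C:7]=O`

A methoxymethyl group on C2 and a ketene oxygen on C7 mark the two ends of the chain in `COC/[CH:2]=[CH:1]\[CH:5]=[CH:8]/[CH:3]=[C:7]=O>>COC[C@H:2]1[CH:1]=[CH:5][CH:8]=[CH:3][C:7]1=O`. C2 bears that group and one hydrogen, and it is doubly bonded to C1. C7 bears no hydrogen: it is the central carbon of a ketene, doubly bonded both to its oxygen and to C3. Between these two ends the reactant `COC/[CH:2]=[CH:1]\[CH:5]=[CH:8]/[CH:3]=[C:7]=O` runs as an unbroken line of alternating bonds: C2 to C1 double, C1 to C5 single, C5 to C8 double, C8 to C3 single, C3 to C7 double. Each of C1, C5, C8 and C3 carries one hydrogen and no other group, so the methoxymethyl group is the one substituent on the chain apart from the ketene oxygen. Its methoxy oxygen is separated from C2 by the methylene carbon. As drawn, C1 and C3 stand on the same side of the C5-C8 double bond.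

The step joins the two ends of the chain. C7 is joined to C2, so a ring closes. The product `COC[C@H:2]1[CH:1]=[CH:5][CH:8]=[CH:3][C:7]1=O` is a six-membered cyclic ketone with two carbon-carbon double bonds in the ring. C2 is now a saturated carbon with four different neighbours: hydrogen, the methylene carbon of the methoxymethyl group, C1 and C7, and the product is drawn with one configuration at that centre. The carbon-oxygen double bond at C7 stands as drawn on both sides. Reactant and product are isomers, both neutral, with no formal charge on any atom, and no hydrogen changes its carbon. No bond breaks outright in the drawn structures: one bond forms and five change their order, each double bond of the chain becoming single and each single bond of the chain becoming double.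

Each number in a solvent rests on single points at the gas-phase geometries, in electronic energy at B3LYP-D3(BJ)/def2-SVP, and is set against the gas phase; the barrier is counted from the minimum at the reactant end of the path; up to 0.5 kcal/mol counts as about the same. The calculation finds a barrier of 10.4 kcal/mol in the gas phase. In acetonitrile the conductor-like model lowers the barrier by 0.2 kcal/mol and SMD lowers it by 0.2 kcal/mol: both count as about the same as in the gas phase. In toluene the conductor-like model lowers the barrier by 0.1 kcal/mol and SMD lowers it by 0.2 kcal/mol: both count as about the same as in the gas phase. In the conductor-like model the barrier comes out about the same in acetonitrile and in toluene: 0.1 kcal/mol apart. Charges are IAO charges. The labelled atoms, as drawn, are the six carbons of the chain from C2 to C7: C7-C2 forms, C3-C8 and C5-C1 rise to double bonds, and C7-C3, C8-C5 and C1-C2 drop to single bonds. Signs aside, the labelled atoms bear 0.12 e less charge at the transition state than at the reactant end of the path. Of every 100 steps computed alike whose labelled atoms bear over 0.10 e less charge, signs aside, at the transition state, acetonitrile in the conductor-like model lowers the barrier in 31, leaves it about the same in 36 and raises it in 33: this step is one of the 36 with about the same barrier; in SMD acetonitrile leaves this step's barrier about the same.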